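Bonds to keep track of in `C[CH2:2][C:6](=O)[N:3]=[N+:4]=[N-:5]>>C[CH2:2][N:3]=[C:6]=O.[N:4]#[N:5]`: C2-N3 forms, C2-C6 breaks and N3-N4 breaks. That makes one bond made and two broken, with one molecule going in and two coming out. The left side is propanoyl azide, `CCC(=O)N=[N+]=[N-]`; the right side is ethyl isocyanate, `CCN=C=O`, plus dinitrogen, `N#N`.

The step drawn here, read from left to right, is a Curtius rearrangement.

Now the atoms one by one, as drawn. C2 is a methylene carbon: it carries two hydrogens and a methyl group, and its fourth bond on the left goes to C6. The methyl carbon has no label, and none of its bonds changes. C6 is the carbonyl carbon, with a double bond to oxygen and single bonds to C2 and N3. That oxygen stays on C6 on both sides of the arrow. N3 is the azide nitrogen attached to C6. It bears no hydrogen, and on the left its other bond goes to N4. N4 is the middle nitrogen of the azide and carries a formal plus charge. N5 is the end nitrogen and carries a formal minus charge.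

Reading across the arrow, the ethyl group, which is C2 with its methyl, starts on C6 and ends on N3. C6 and N3 are bonded to each other on both sides, so the group moves between two neighbouring atoms. No hydrogen moves anywhere. N4 and N5 leave N3 as one unit and become dinitrogen, where N4-N5 is drawn triple; in the azide it is drawn double. C6-N3 is single on the left and rises to a double bond on the right. In the product, C6 has two double bonds, one to N3 and one to oxygen, and no carbon attached. N3 carries the ethyl group and C6. Both products are drawn with no formal charges, and neither side of the arrow has a ring as drawn.

At B3LYP-D3(BJ)/def2-SVP in the gas phase: electronic energies, counted from the minimum at the reactant end of the path; a bond's progress is the share made of its change in Wiberg bond order between the path's two ends. This step's barrier is 36.4 kcal/mol and its reaction energy -45.4 kcal/mol. The saddle point has C2-N3 at 2.18 Å (bond order 0.17), C2-C6 at 1.60 Å (bond order 0.77) and N3-N4 at 1.81 Å (bond order 0.46). 35%: so far, on the mean, the three forming and breaking bonds have come at the saddle point; over 165 steps of the class, computed alike, the median is 35%, and the middle eight tenths run from 33% to 36%: this step lies at that median. These steps split at their median reaction energy, -47.7 kcal/mol: the more downhill half has its saddle points at a median of 35%, the other half at 35%: in this class the two halves do not part clearly; this step is of the less downhill half. Three classes computed alike, in the order of their median reaction energies, each with that median and with the median of how far the bonds have come at its saddle points: this step's own class, 165 steps: -47.7 kcal/mol, 35%; 37 steps of the kind a transfer of two hydrogens from formic acid to an imine, drawn as one step: -17.3 kcal/mol, 50%; 42 steps of the kind a Chugaev elimination: +2.6 kcal/mol, 45%. With the geometries unchanged, a better level, ωB97M-V/def2-TZVP, gives this step a barrier of 27.8 kcal/mol. For steps of this kind ωB97M-V/def2-TZVP puts the reaction energy about 8 kcal/mol lower than B3LYP-D3(BJ)/def2-SVP does, which would make it about -53 kcal/mol for this step. At ωB97M-V/def2-TZVP the median reaction energy for this step's class would be about -56 kcal/mol in place of -47.7 kcal/mol.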